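`[CH:6]#[CH:3].C[Si](C)(C)C[S:8][OH:2]>>C[Si](C)(C)C[S@@:8]([CH:3]=[CH2:6])=[O:2]`

`[CH:6]#[CH:3].c1cncc([S:8][OH:2])c1>>c1cncc([S@:8]([CH:3]=[CH2:6])=[O:2])c1`

The two reactions drawn here belong to one class: read from left to right, each is a syn addition of a sulfenic acid to an alkyne over five centres, giving the vinyl sulfoxide.

In both the (trimethylsilyl)methyl member and the 3-pyridyl member, the alkyne is ethyne, whose carbons carry the labels C3 and C6, and the partner is a sulfenic acid, in which S8 bears a hydroxyl group made up of O2 and H2. The same bonds change in each reaction: O2-H2 breaks, C6-H2 forms and C3-S8 forms. C6-C3 drops from a triple to a double bond. H2 passes from O2 to C6. S8 keeps O2, which is drawn singly bonded in the acid and doubly bonded in the product.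

The one group that differs stands directly on S8, an atom that takes on a new bond. In the (trimethylsilyl)methyl member it is a methylene carbon carrying a silicon atom with three methyl groups, and that methylene carbon lies between the silicon and S8. In the 3-pyridyl member it is a six-membered pyridine ring, attached through a ring carbon with one carbon between it and the ring nitrogen. Each product is a vinyl sulfoxide: S8 holds O2, the varied group and a vinyl group, whose C3 is bound to S8 and whose C6 is the terminal methylene end bearing the former H2.

No lower barrier is named where the two lie within 1.0 kcal/mol; the barriers are given in electronic energy, in the gas phase; both members' barriers are counted from the separated molecules; no structure is optimised anew for either level: the geometries are those of B3LYP-D3(BJ)/def2-SVP. The (trimethylsilyl)methyl member comes to a barrier of 6.3 kcal/mol at B3LYP-D3(BJ)/def2-SVP, the 3-pyridyl member to one of 8.1 kcal/mol; the gap is 1.8 kcal/mol, and the lower barrier is the (trimethylsilyl)methyl member's. At B3LYP-D3(BJ)/def2-TZVP one finds a barrier of 8.0 kcal/mol for the (trimethylsilyl)methyl member and of 9.0 kcal/mol for the 3-pyridyl member, a gap of 1.0 kcal/mol: too close to call. Set against B3LYP-D3(BJ)/def2-SVP, B3LYP-D3(BJ)/def2-TZVP moves the (trimethylsilyl)methyl member's barrier by +1.7 kcal/mol and the 3-pyridyl member's by +0.9 kcal/mol; the gap between the two, counted as the 3-pyridyl member's barrier less the (trimethylsilyl)methyl member's, changes from +1.8 kcal/mol to +1.0 kcal/mol, by 0.8 kcal/mol. For the 274 pairs counted in this class, which 197 reactions make up, a gap moves by 0.4 kcal/mol in the median where a barrier moves by 1.8 kcal/mol (sizes alone), and by 0.8 kcal/mol or less in eight pairs of ten; among the 119 pairs with a called gap at B3LYP-D3(BJ)/def2-SVP the order is the same at B3LYP-D3(BJ)/def2-TZVP for 102, the other way round for none and too close to call for 17; this pair is among those counted. If a further pair of this class is in question, the gap at B3LYP-D3(BJ)/def2-SVP stands for the gap at B3LYP-D3(BJ)/def2-TZVP, give or take 0.8 kcal/mol in eight cases of ten; against a gap's 0.4 kcal/mol, a barrier's own median move is 1.8 kcal/mol: twice as much or more; how true either level is lies outside these numbers. This pair's own move of the gap, 0.8 kcal/mol, lies within the 0.8 kcal/mol that covers eight cases of ten; the (trimethylsilyl)methyl member has the lower barrier at B3LYP-D3(BJ)/def2-SVP; at B3LYP-D3(BJ)/def2-TZVP the two are too close to call.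

How often such an estimate holds was counted on some computed cases of the class; for further cases it may hold less often.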